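A: The forecaster could see the structures, the bonds that change, the level, the medium and what was asked. It could see no number of the calculation.

B: Then show me what it had.

A: The step as drawn is `CC(C)C(=O)O[C@@H]1[C@H]2OC(C)(C)O[C@H]2O[C@H]1[C@@H:5]([O:2][C:7](C)=[O:9])[CH2:1]O>>C[C:7]([OH:9])=[O:2].CC(C)C(=O)O[C@@H]1[C@H]2OC(C)(C)O[C@H]2O[C@H]1/[CH:5]=[CH:1]\O`

B: What kind of step is that?

A: As drawn, the step is a loss of acetic acid from an acetate.

B: Walk me through the drawing.

A: The reactant has two fused five-membered rings and carries an isobutyrate ester on one of them. A side chain of two carbons, C5 and C1, hangs from that ring. C5 bears the acetate through O2, with C7 as its carbonyl carbon and O9 as its carbonyl oxygen. C1 bears a hydroxyl group and H1. On the drawn structures O9-H1 forms, O2-C5 breaks and C1-H1 breaks. C7-O9 becomes a single bond, while C7-O2 and C5-C1 each rise to a double bond.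

B: What barrier did the forecaster have in mind?

A: The forecaster reasoned that neither base nor acid would assist. The forecaster pictured partial positive charge on C5 and partial negative charge on the acetate unit.

B: What would help C5 carry that charge?

A: The forecaster judged its secondary character a help. It thought the ring oxygen and the hydroxyl group on C1 would support cation character poorly. It argued that the same hydroxyl group should weaken C1-H1 and make H1 easier to remove. The forecaster concluded that these effects would roughly cancel. It expected a barrier near that of a simple secondary acetate or slightly above.

B: And the geometry?

A: The forecaster reasoned that H1 should sit near the middle of its transfer since the acetate oxygen would be a fairly strong acceptor. It guessed a length for each of the two bonds to H1.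

B: Now the calculation. What stands behind its numbers?

A: Both energies and geometries were taken from OrbMol v2, a neural network potential. The potential mimics ωB97M-V in def2-TZVPD. A small network taught on like steps at the potential's target DFT level adjusted the electronic energies and left the geometries unchanged. Barriers start from the minimum at the start of the path, as gas-phase free energy (low modes treated after Grimme, 1 atm and 298 K).

B: What is the energy balance of the step?

A: The calculation finds an energy of reaction of 2.3 kcal/mol, from the first minimum to the last, with the products still together as one complex.

B: And how high is the climb?

A: The climb comes out as a 49.6 kcal/mol barrier. The blind guess of 46.0 kcal/mol for the barrier was 3.6 kcal/mol too low. One initial conformer lies behind the barrier.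

B: Now the bonds. What about O2-C5?

A: Wiberg bond orders are those of GFN2-xTB. The optimised structures have O2-C5 measuring 1.44 Å at the path's reactant end and an O2-C5 distance of 2.00 Å at the transition state. The saddle point also shows a bond order of 0.32 for O2-C5.

B: And around the acetate carbon?

A: The saddle point carries a bond order of 1.42 for C7-O9 and a bond order of 1.47 for C7-O2, beside a bond order of 1.38 for C5-C1.

B: What about the two bonds to H1?

A: The computed structure has a bond order of 0.43 for C1-H1 and a bond order of 0.37 for O9-H1.

B: Give me the lengths, C1-H1 to begin with.

A: The calculation places a C1-H1 distance of 1.09 Å at the path's start and a C1-H1 distance of 1.32 Å in the transition state. The guess of 1.32 Å for C1-H1 came out right to the printed digit.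

B: And O9-H1?

A: Here the computed structures have O9-H1 measuring 0.97 Å at the path's product end and an O9-H1 distance of 1.31 Å at the transition state. The guess of 1.29 Å for O9-H1 proved 0.02 Å too short. The correction enters the electronic energy only, and the thermal terms are the potential's own.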